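The ring in which the bonds change has six atoms at the transition state, and all six stand in the reaction as drawn: `CO[C@H:2]([C:7]#[CH:3])[O:8][CH:6]=[CH2:1]>>CO[CH:2]=[C:7]=[CH:3][CH2:1][CH:6]=[O:8]`. Read from the methylene end of the vinyl group, they are C1, C6, O8, C2, C7 and C3. In the reactant they form an open chain: C1 and C6 share a double bond, O8 joins C6 to C2, and C2 carries the ethynyl group, with C7 bonded to C2 and C3 at the tip.

What stands on C2 apart from the chain? A hydrogen and a methoxy group, so C2 is a stereocentre in the reactant, with O8 and C7 as its other two neighbours. The methoxy group stays on C2 in the product, where C2 has three neighbours.

Which atoms must meet? The two ends of the chain, C1 and C3, carry the new bond. C1-C3 forms and O8-C2 breaks: one carbon-carbon bond is made and one carbon-oxygen bond is lost.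

What becomes of the other four bonds of the chain? C6-O8 rises to a double bond, and C6 with O8 is an aldehyde group in the product. C1-C6 drops to a single bond, and C1 is a methylene group between C3 and the aldehyde carbon. C2-C7 rises to a double bond. C7-C3, a triple bond in the reactant, is a double bond in the product. C2, C7 and C3 so stand as an allene, with C7 doubly bonded to both neighbours.

Does any hydrogen change its atom? C1 has two hydrogens and C2, C3 and C6 have one each, on both sides of the arrow.

How high is the saddle point between these two structures?

Energies are electronic, at B3LYP-D3(BJ)/def2-SVP; the barrier is counted from the minimum at the reactant end of the path; each number in a solvent rests on single points at the gas-phase geometries and is set against the gas phase; 0.5 kcal/mol or less counts as about the same. For this step the calculation finds a barrier of 22.0 kcal/mol in the gas phase.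

In acetonitrile the conductor-like model raises the barrier by 0.1 kcal/mol and SMD lowers it by 0.2 kcal/mol: both count as about the same as in the gas phase. In toluene the conductor-like model raises the barrier by 0.1 kcal/mol and SMD lowers it by 0.6 kcal/mol: the first counts as about the same as in the gas phase. In the conductor-like model the barrier comes out about the same in acetonitrile and in toluene: 0.0 kcal/mol apart.

The charges are IAO charges. The labelled atoms are the atoms of the chain, C1, C6, O8, C2, C7 and C3, and at them C1-C3 forms, O8-C2 breaks, C6-O8 and C2-C7 rise to double bonds, C1-C6 drops to a single bond, and C7-C3 goes from a triple bond to a double bond. Signs aside, the labelled atoms bear about as much charge at the transition state as at the reactant end of the path. Of every 100 steps computed alike whose labelled atoms bear about as much charge, signs aside, at the transition state, acetonitrile in the conductor-like model lowers the barrier in 51, leaves it about the same in 33 and raises it in 16: this step is one of the 33 with about the same barrier; in SMD acetonitrile leaves this step's barrier about the same.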